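Groups at the reacting atoms, straight off the drawing of `[H]/N=[C:5](C)\[N+:1](=[CH:8]\C)[CH-:7]C>>[H]/N=[C:5](/C)[CH:7](C)/[N:1]=[CH:8]\C`: C5, C7 and C8 each carry a methyl group, and C5 also carries an imine nitrogen with one hydrogen on it. A class here gathers steps in which the same bonds change; in this step a carbon-carbon bond forms and a carbon-nitrogen bond breaks; its fellow members are steps that start from one molecule, from a public data set, recomputed here. Membership goes by the changing bonds and by which of them share an atom, not by what else the molecule bears; the largest member has 10 non-hydrogen atoms. The reactant is one open-chain molecule with a pair of formal charges. N1 bears the formal plus charge and has three carbon neighbours: C5 and C7 by single bonds, C8 by a double bond. C7 bears the formal minus charge and one hydrogen, and C8 also has one hydrogen. C5 is the imine carbon, and it is the atom that shifts in this step. C5-N1 breaks and C7-C5 forms, and C5 crosses from N1 to the neighbouring C7 with its methyl group and its imine nitrogen. At the saddle point C5, N1 and C7 make a ring of three atoms, and C8 lies outside it. The product is neutral. New in it is the carbon-carbon bond between C5 and C7: C7 now bears hydrogen, methyl, C5 and N1, and N1 has two neighbours, C7 and C8. Counted from the minimum at the reactant end of the path: electronic energies, gas phase, geometries from B3LYP-D3(BJ)/def2-SVP throughout. 23.2 kcal/mol at M06-2X/def2-TZVP, 24.0 kcal/mol at ωB97M-V/def2-TZVP: this step's barrier moves by +0.8 kcal/mol between the two. For that change the class's median is -0.4 kcal/mol over 155 steps computed alike; eight of ten lie between -1.3 kcal/mol and +1.2 kcal/mol; this step lies inside that span. A small median move, -0.4 kcal/mol: the allowance is what to mind; the barrier at ωB97M-V/def2-TZVP of a next step computed alike is estimated by its barrier at M06-2X/def2-TZVP with the class's median added, give or take 1.6 kcal/mol: the sum lay that near in eight of ten or more of the steps counted. With nothing added this step's barrier at M06-2X/def2-TZVP lies 0.8 kcal/mol from the one at ωB97M-V/def2-TZVP; the class's median brings it to 22.8 kcal/mol, which is 1.2 kcal/mol off: within the allowance; on this step the median added makes the miss larger, not smaller. The 155 steps counted include this step.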